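On the diazo compound `CC(=O)[C:4](C)=[N+:7]=[N-:2]`, C4 bears a methyl group and an acetyl group. From C4 the chain runs through N7, with its formal positive charge, to the terminal N2, which has a formal negative charge and no substituent. The alkyne `CCC[C:5]#[C:9]C` has a triple bond between C5 and C9. C5 bears a propyl group and C9 a methyl group.

Which end of the alkyne goes to which end of the diazo unit? Two answers can be drawn. Path 1 is `CC(=O)[C:4](C)=[N+:7]=[N-:2].CCC[C:5]#[C:9]C>>CCC[C:5]1=[C:9](C)[C@:4](C)(C(C)=O)[N:7]=[N:2]1`. Here C4-C9 and N2-C5 form, joining the methyl-bearing carbon C9 to C4 and the propyl-bearing carbon C5 to N2. Its product is `CCCC1=C(C)[C@](C)(C(C)=O)N=N1`. Path 2 is `CC(=O)[C:4](C)=[N+:7]=[N-:2].CCC[C:5]#[C:9]C>>CCC[C:5]1=[C:9](C)[N:2]=[N:7][C@:4]1(C)C(C)=O`. There C4-C5 and N2-C9 form, the reverse pairing, and its product is `CCC[C:5]1=[C:9](C)[N:2]=[N:7][C@:4]1(C)C(C)=O`. On each path two bonds form, C4-N7 drops to a single bond and C5-C9 drops to a double bond. Each product holds a five-membered ring in which C4 keeps its methyl and acetyl groups.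

Which pairing should have the lower barrier? The forecaster reasoned that a methyl and a propyl group would differ too little in donating strength to separate the two paths. The forecaster judged that the room around the forming bonds should decide instead. The forecaster pictured C4 as the encumbered end of the dipole and N2 as the open end. The forecaster expected that the propyl chain would meet less resistance beside N2 than beside C4. The forecaster expected that path 1 would have the lower barrier.

The setting, unless another is named: electronic energy, ωB97M-V/def2-TZVP//B3LYP-D3(BJ)/def2-SVP, the gas phase, with a barrier measured from the separated molecules. The blind forecast that path 1 would have the lower barrier does not hold: the barrier in electronic energy above the separated molecules at ωB97M-V/def2-TZVP//B3LYP-D3(BJ)/def2-SVP in the gas phase on path 2, 18.1 kcal/mol, and that on path 1, 18.5 kcal/mol, are about the same.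

How far have the new bonds come at the saddle point? In both transition states the reacting atoms form a ring of five atoms, and the carbonyl group on C4 is s-trans. By bond order is meant the Wiberg bond order in the IAO basis, at B3LYP-D3(BJ)/def2-SVP.

The pairing of C9 with C4 shows lengths of 2.31 Å for C4-C9 and 2.18 Å for N2-C5 at the transition state of path 1. C4-C9 has made 28% of its change in bond order, and N2-C5 has made 28% of its change in bond order. At the transition state of path 1, N2-C5 and C4-C9 are about equally far along.

The pairing of C5 with C4 shows lengths of 2.30 Å for C4-C5 and 2.19 Å for N2-C9 at the transition state of path 2. C4-C5 has made 28% of its change in bond order, and N2-C9 has made 27% of its change in bond order. At the transition state of path 2, C4-C5 and N2-C9 are about equally far along.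

What separates the two barriers? The barrier in electronic energy above the separated molecules at ωB97M-V/def2-TZVP//B3LYP-D3(BJ)/def2-SVP in the gas phase of path 1 and that of path 2 lie 0.4 kcal/mol apart, which counts as about the same. Does either pairing stand apart from the other? Path 2 and path 1 lie too close to name a winner.

Where along the reaction do the two saddle points stand? The transition state is early in both paths.

What of the two ring products? The reaction energy in electronic energy between the separate, relaxed molecules of the two sides at ωB97M-V/def2-TZVP//B3LYP-D3(BJ)/def2-SVP in the gas phase on path 2, -50.3 kcal/mol, and that on path 1, -51.0 kcal/mol, are about the same.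

A second energy reading of the two saddle points closes the comparison: the barrier in electronic energy above the separated molecules at B3LYP-D3(BJ)/def2-SVP in the gas phase on path 2, 14.3 kcal/mol, and that on path 1, 14.8 kcal/mol, are about the same.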